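Bonds to make and break, read off `CC[c:5]1nc[cH:7][n:1][n:9]1.CC(C)(C=O)[C:3]#[CH:6]>>CC[c:5]1nc[cH:7][c:3](C(C)(C)C=O)[cH:6]1.[N:1]#[N:9]`: C5-C6 and C7-C3 form, and C5-N9 and N1-C7 break. The step drawn here, read from left to right, is a Diels-Alder reaction of a triazine or pyridazine with an alkyne in which dinitrogen leaves in the same kinetic step. From the saddle point the path followed at this level leads down to the aromatic ring and dinitrogen and passes the bicyclic adduct's geometry without stopping at a minimum.

What is the triazine here? It is `CC[c:5]1nc[cH:7][n:1][n:9]1`, a six-membered ring with three nitrogen atoms. Walk round it from C5 and you meet an unlabelled ring nitrogen, an unlabelled ring carbon bearing hydrogen, then C7, N1 and N9, and you are back at C5. What sits at the reacting atoms? C5 carries an ethyl group, C7 carries a hydrogen, and N1 and N9 are bonded to each other. And the alkyne? It is `[CH:6]#[C:3]C(C)(C)C=O`, with its triple bond between C3 and C6. C6 is the terminal carbon and carries a hydrogen. C3 carries a quaternary carbon, and that carbon bears two methyl groups and an aldehyde group. Which end of the alkyne goes where? C6 joins the ethyl-bearing C5, and C3 joins C7. What is new in `CC[c:5]1[cH:6][c:3](C(C)(C)C=O)[cH:7]cn1`? You now have a six-membered pyridine ring built from C5, C6, C3, C7 and the two unlabelled ring atoms, and C6-C3 is a bond of that ring. N1 and N9 leave as `N#N`, joined by a triple bond.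

Counted from the separated molecules: electronic energies, gas phase, geometries from B3LYP-D3(BJ)/def2-SVP throughout. The barrier of this step: 29.9 kcal/mol at B3LYP/def2-SVP; 19.0 kcal/mol at B3LYP-D3(BJ)/def2-SVP; the move, -10.9 kcal/mol. The moves of 296 steps computed alike in its class have the median -10.0 kcal/mol; eight of ten of those steps lie between -11.9 kcal/mol and -8.5 kcal/mol: this step lies inside that span. Add the class's median to a barrier at B3LYP/def2-SVP: in eight of ten or more of these steps the sum lay within 1.9 kcal/mol of the barrier at B3LYP-D3(BJ)/def2-SVP; on a next step of the class allow for as much. With no median added, this step's two barriers, 29.9 kcal/mol and 19.0 kcal/mol, are 10.9 kcal/mol apart; the sum with the median is 19.9 kcal/mol, 0.9 kcal/mol the distance left: within the allowance. This step is one of the 296 steps counted.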